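`Brc1ccc(/[CH:5]=[CH:3]/[CH2:7][B:6]2OCCO2)cc1>>Brc1ccc([C@H:5]([CH:3]=[CH2:7])[B:6]2OCCO2)cc1`

`CC(C)/[CH:5]=[CH:3]/[CH2:7][B:6]1OCCO1>>CC(C)[C@@H:5]([CH:3]=[CH2:7])[B:6]1OCCO1`

Taken from left to right as drawn, the one reaction is a 1,3-borotropic shift of an allylboron compound and so is the other.

One group is swapped between these two substrates: the 4-bromophenyl member has a 4-bromophenyl group on C5, and the isopropyl member has an isopropyl group on C5. On the left-hand side of each reaction stands an allylboron compound with a trans double bond: C5 and C3 are the double-bonded carbons, and C3 is joined to the methylene carbon C7, which holds the boron atom B6. The boron is part of a five-membered ring with two oxygens and two carbons. On the right-hand side stands an isomer: B6 sits on C5, and the chain ends in a vinyl group, with C3 double-bonded to the terminal carbon C7. C5 is now a stereocentre, bearing hydrogen, the changed group, B6 and C3. In both members the new bond is B6-C5, and B6-C7 breaks. C7-C3 rises to a double bond, and C3-C5 drops to a single bond. On each side the changed group sits directly on C5, an atom whose bonds change. In the 4-bromophenyl member the bromine stands further off, on the ring carbon opposite the one bonded to C5. In the isopropyl member the carbon bonded to C5 carries two methyl groups.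

The same structures, optimised at B3LYP-D3(BJ)/def2-SVP, are used for both kinds of energy, and the harmonic frequencies come from that level; only the kind of energy changes; level and medium stay B3LYP-D3(BJ)/def2-SVP and the gas phase; right-hand side less left-hand side, taken between the reactant and the product, each at its lowest located minimum: that is either member's reaction energy; a difference of 1.0 kcal/mol or less is too close to call; above that, the lower reaction energy is the more negative or less positive one; the zero-point-corrected energy of a molecule is its electronic energy together with what its harmonic vibrations hold at absolute zero.

The reaction energies in electronic energy are 6.1 kcal/mol (the 4-bromophenyl member) and 2.2 kcal/mol (the isopropyl member); the difference comes to 3.9 kcal/mol, and the lower value belongs to the isopropyl member.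

For the reaction energy in the zero-point-corrected energy the calculation returns 6.0 kcal/mol for the 4-bromophenyl member and 2.2 kcal/mol for the isopropyl member; the difference comes to 3.8 kcal/mol, and the lower value belongs to the isopropyl member.

Subtracting the 4-bromophenyl member's reaction energy from the isopropyl member's gives the energy of a formal exchange: the isopropyl member's reaction forwards, the 4-bromophenyl member's backwards.

On going from electronic energy to the zero-point-corrected energy the reaction energy of the 4-bromophenyl member shifts by -0.1 kcal/mol, the one of the isopropyl member by 0.0 kcal/mol; that takes the difference from -3.9 kcal/mol to -3.8 kcal/mol: a change of 0.1 kcal/mol.

From 89 reactions of this class 88 pairs were formed and counted: by size, reaction energies shift by 0.2 kcal/mol in the median and differences change by 0.4 kcal/mol; eight in ten differences change by no more than 0.6 kcal/mol; ranking is possible in electronic energy for 69 pairs: in the zero-point-corrected energy the ranking comes out the same in 69, opposite in none, too close to call in none; that count includes this pair.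

If a further pair from the class is to be judged, take the difference in the zero-point-corrected energy to be its value in electronic energy: within 0.6 kcal/mol of that value eight times out of ten; the lower member stays the lower in 69 of 69 pairs that can be ranked; here the difference is no steadier than a single reaction energy, whose median shift is 0.2 kcal/mol against 0.4 kcal/mol; what is measured is the change of the kind of energy, not the error of the harmonic treatment.

This pair: a change of 0.1 kcal/mol in the difference, within the 0.6 kcal/mol that covers eight pairs in ten; the ranking is the same both times: the isopropyl member lies lower in electronic energy and in the zero-point-corrected energy.

How often such an estimate holds was counted on some computed cases of the class; for further cases it may hold less often.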